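`CS[C:9](=[S:3])[O:8][c:7]1ccc(-c2cccc(F)c2)cc1`

What holds the aryl carbon C7 at the transition state of this step: oxygen, sulfur or both? The reaction as drawn is `CS[C:9](=[S:3])[O:8][c:7]1ccc(-c2cccc(F)c2)cc1>>CS[C:9]([S:3][c:7]1ccc(-c2cccc(F)c2)cc1)=[O:8]`. The step drawn here, read from left to right, is a 1,3 shift of an aryl group from oxygen to sulfur in O-aryl thiono compounds. On the left, C9 carries a methylsulfanyl group, a double bond to S3 and a single bond to O8, and O8 is joined to C7. C7 belongs to a benzene ring with a fluorophenyl ring in the para position, its fluorine meta to the link between the rings. On the right, C7 is joined to S3, and C9 has a double bond to O8. C7-S3 forms and C7-O8 breaks. O8-C9 rises to a double bond, and C9-S3 drops to a single bond. The methylsulfanyl group stays on C9, and the fluorophenyl ring stays on the ring of C7. O8 and S3 are both attached to C9, and C7 has to pass from one to the other.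

How long are the two bonds at C7 when the structure stands between the two ends? The reference values are C7-O8 at 1.39 Å at the reactant end of the path and C7-S3 at 1.78 Å at the product end of the path. The optimised structure between them has lengths of 2.31 Å for C7-S3 and 1.86 Å for C7-O8 at the transition state. The charges are IAO charges and the bond orders are of Wiberg's kind, in the IAO basis, at B3LYP-D3(BJ)/def2-SVP. How far has each bond changed by this point? The calculation assigns C7-S3 with a bond order of 0.53 at the transition state and C7-O8 with a bond order of 0.43. In terms of progress, C7-S3 stands at 51% of its change in bond order, and C7-O8 stands at 55% of its change in bond order. Which of the two has come further? C7-O8 and C7-S3 are about equally far along at the transition state, with a synchronicity of 0.97 at the transition state. The same structure has O8-C9 with a bond order of 1.42 at the transition state and C9-S3 with a bond order of 1.32. Where does it lie between reactant and product, and does anything intervene? The saddle point is central, and the path runs in one stage.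

Which of the two heteroatoms gives up electrons as C7 passes between them? The incoming sulfur has S3 with a charge of -0.15 e at the reactant end of the path and S3 with a charge of -0.04 e at the transition state. The departing oxygen has O8 with a charge of -0.29 e at the reactant end of the path and O8 with a charge of -0.37 e at the transition state.

How high is the climb to this structure, and where does the step end? Unless the sentence names something else, read every energy as free energy (harmonic, 1 atm) at ωB97M-V/def2-TZVP on geometries from B3LYP-D3(BJ)/def2-SVP in the gas phase and every barrier as measured from the minimum at the reactant end of the path. The calculation gives a barrier of 41.0 kcal/mol at ωB97M-V/def2-TZVP//B3LYP-D3(BJ)/def2-SVP in the gas phase, in free energy (harmonic, 1 atm), above the minimum at the reactant end of the path. The path closes with a -15.4 kcal/mol reaction energy at ωB97M-V/def2-TZVP//B3LYP-D3(BJ)/def2-SVP in the gas phase, in free energy (harmonic, 1 atm), between the minima at the two ends of the path.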